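What sits on the atoms that have to react? The reaction as drawn is `Fc1cccc([C:2]#[N+:4][O-:5])c1.C[C:6]#[C:3]C(F)(F)F>>C[c:6]1[c:2](-c2cccc(F)c2)[n:4][o:5][c:3]1C(F)(F)F`. C2 carries a fluorophenyl ring and is joined to N4, which is joined to O5. In the other partner, C6 carries a methyl group, C3 carries a trifluoromethyl group, and a triple bond links the two. The step drawn here, read from left to right, is a 1,3-dipolar cycloaddition of a nitrile oxide to an alkyne. Which bonds must change? C2-C6 forms and O5-C3 forms, so a five-membered ring closes in the drawn product, with N4 and O5 as neighbours in it.

What could be said before any calculation? The forecaster reasoned that an internal alkyne should react more slowly than a terminal one. It thought that the trifluoromethyl group near O5 should add to the barrier. The forecaster expected the whole step to be strongly exothermic since two strong new bonds should form while the alkyne gives up only one pi bond. It reasoned that the new aromatic ring should add to that release, and that lost aryl conjugation should damp it slightly.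

What does the calculation say, and in what terms? What follows is electronic energy at ωB97M-V/def2-TZVP on geometries from B3LYP-D3(BJ)/def2-SVP in the gas phase, with each barrier counted from the separated molecules, wherever nothing else is named. The climb comes out as a 15.5 kcal/mol barrier at ωB97M-V/def2-TZVP//B3LYP-D3(BJ)/def2-SVP in the gas phase, in electronic energy, above the separated molecules. As to the height of the saddle point, the blind forecast of 14.0 kcal/mol for the barrier in electronic energy above the separated molecules at ωB97M-V/def2-TZVP//B3LYP-D3(BJ)/def2-SVP in the gas phase came out 1.5 kcal/mol too low, which counts as a hit.

Does the number depend on where the count begins? The two partners also form a complex at the reactant end of the path, a minimum that can serve as a zero of its own. From that complex the calculation reports a 19.8 kcal/mol barrier at ωB97M-V/def2-TZVP//B3LYP-D3(BJ)/def2-SVP in the gas phase, in electronic energy, above the complex of the two partners. Counted from the complex of the two partners the barrier in electronic energy at B3LYP-D3(BJ)/def2-SVP in the gas phase is 6.5 kcal/mol higher than counted from the separated molecules. The depth of the complex is no sharp number here: in a double-zeta basis close partners borrow each other's basis functions, and that lowers both the complex and the transition state by a few kcal/mol against the separated molecules.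

What happens if the structures stay fixed and only the method changes? Level after level on the same structures (the saddle point and the minima on both sides, from B3LYP-D3(BJ)/def2-SVP), the barrier in electronic energy above the separated molecules in the gas phase reads 12.2 kcal/mol at B3LYP-D3(BJ)/def2-SVP, 10.3 kcal/mol at B3LYP-D3(BJ)/6-31G(d), 14.9 kcal/mol at M06-2X/6-31G(d), 15.5 kcal/mol at ωB97X-D/def2-SVP and 15.5 kcal/mol at ωB97M-V/def2-TZVP. Taken one at a time, what does each change of method do to the starting number? Going from B3LYP-D3(BJ)/def2-SVP to B3LYP-D3(BJ)/6-31G(d)//B3LYP-D3(BJ)/def2-SVP, in electronic energy in the gas phase, lowers the barrier, counted from the separated molecules, by 1.9 kcal/mol. Going from B3LYP-D3(BJ)/def2-SVP to M06-2X/6-31G(d)//B3LYP-D3(BJ)/def2-SVP, in electronic energy in the gas phase, raises the barrier, counted from the separated molecules, by 2.7 kcal/mol, and going from B3LYP-D3(BJ)/def2-SVP to ωB97X-D/def2-SVP//B3LYP-D3(BJ)/def2-SVP, in electronic energy in the gas phase, raises the barrier, counted from the separated molecules, by 3.3 kcal/mol.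

And where does the step lead? The path ends with a reaction energy of -77.0 kcal/mol at ωB97M-V/def2-TZVP//B3LYP-D3(BJ)/def2-SVP in the gas phase, in electronic energy, between the minima at the two ends of the path. The same minima show a reaction energy of -70.8 kcal/mol at B3LYP-D3(BJ)/def2-SVP in the gas phase, in electronic energy, between the minima at the two ends of the path. The calculation also gives a reaction energy of -81.4 kcal/mol at ωB97M-V/def2-TZVP//B3LYP-D3(BJ)/def2-SVP in the gas phase, in electronic energy, between the separate, relaxed molecules of the two sides. The blind forecast of -70.0 kcal/mol for the reaction energy in electronic energy between the separate, relaxed molecules of the two sides at ωB97M-V/def2-TZVP//B3LYP-D3(BJ)/def2-SVP in the gas phase came out 11.4 kcal/mol too high.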